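Bonds to account for in `O=[c:6]1[o:8][n:4][c:5](-[c:1]2cccnc2)[o:2]1>>O=[C:6]=[O:8].c1cnc[c:1]([N:4]=[C:5]=[O:2])c1`: C1-N4 has to be made, and C1-C5, N4-O8 and C6-O2 have to be broken. The step drawn here, read from left to right, is a loss of carbon dioxide from a dioxazolone to an isocyanate (the Lossen type). The reactant `O=[c:6]1[o:8][n:4][c:5](-[c:1]2cccnc2)[o:2]1` is a five-membered ring of two carbons, two oxygens and one nitrogen, with a six-membered pyridine ring as its substituent. The labels run round the ring as C6, O8, N4, C5, O2 and back to C6. C6 carries an unlabelled carbonyl oxygen outside the ring. C5 carries C1, the pyridine carbon separated from the pyridine nitrogen by one carbon atom. Two molecules stand on the product side. One is carbon dioxide, `O=[C:6]=[O:8]`, built from C6, O8 and the unlabelled oxygen: C6 has lost O2, and O8-C6 rises to a double bond. The other is the isocyanate `[O:2]=[C:5]=[N:4][c:1]1cccnc1`, in which the pyridine ring is bonded through C1 to N4. C1 passes from C5 to N4, and N4 has lost O8. C5 now has two neighbours, N4 and O2, and C5-O2 rises to a double bond. The two levels differ in how the energy is computed, not in the structures: the geometries are those of B3LYP-D3(BJ)/def2-SVP; by reaction energy is meant the difference between the separate, relaxed molecules of the two sides; electronic energies in the gas phase are used throughout. For this step the calculation gives a reaction energy of -42.1 kcal/mol at B3LYP-D3(BJ)/def2-SVP and of -45.8 kcal/mol at B3LYP-D3(BJ)/def2-TZVP, a shift of -3.7 kcal/mol. Among the 256 steps counted for this class, the median shift is -3.9 kcal/mol and eight of ten fall between -4.5 kcal/mol and -3.5 kcal/mol; among those counted, this step lies inside that span. For a further step of this class, take 3.9 kcal/mol off the value at B3LYP-D3(BJ)/def2-SVP, and the result estimates that step's reaction energy at B3LYP-D3(BJ)/def2-TZVP, with a margin of 0.6 kcal/mol, that span's farthest reach from its median; the margin is on the shift between the two levels alone, not on how accurate either level is. This step by the rule: -42.1 kcal/mol less 3.9 kcal/mol comes to -46.0 kcal/mol, where B3LYP-D3(BJ)/def2-TZVP gives -45.8 kcal/mol, 0.2 kcal/mol away, inside the margin.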